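What sits on the reacting atoms of this step? The two sides as drawn are `c1ccc(-c2ccccc2[C:2]2=[CH:3][C:9](=[O:1])[C:6](=[O:10])[O:8]2)nc1>>c1ccc(-c2ccccc2[C:2]([CH:3]=[C:9]=[O:1])=[O:8])nc1.[C-:6]#[O+:10]`.

As drawn, from left to right, this step is a loss of carbon monoxide from a furan-2,3-dione to an alpha-oxoketene.

What is each molecule? The reactant is a five-membered ring of four carbons and one oxygen, with two carbonyl groups on neighbouring ring carbons. The product side holds two molecules: an open chain, `O=C=CC(=O)c1ccccc1-c1ccccn1`, and carbon monoxide, `[C-]#[O+]`.

Which groups stand at the reacting atoms? C2 bears a benzene ring, and that benzene ring carries a pyridine ring on the adjacent ring position, linked through the carbon beside the pyridine nitrogen. C3 bears one hydrogen. C9 is a ketone carbon with O1 as its oxygen. C6 is the carbonyl carbon of the ring ester, with O10 as its oxygen and O8 as the ring oxygen.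

Which bonds are gone? O8-C6 breaks, and C6-C9 breaks in the same step. C6 departs with O10 as a separate molecule, and the ring is open.

What is new on the product side? No bond joins two atoms that were apart in the reactant. O8-C2 rises to a double bond, which makes C2 a ketone carbon. C3-C2 drops to a single bond. C9-C3 rises to a double bond, and C9 then carries two double bonds, one to C3 and one to O1. C6-O10, drawn double in the ring, is drawn triple in carbon monoxide, with a formal negative charge on C6 and a formal positive charge on O10.

Both reaction energies are taken between the separate, relaxed molecules of the two sides, the reactant side's energy being taken off the product side's; a single level serves throughout, B3LYP-D3(BJ)/def2-SVP in the gas phase, for geometries and harmonic frequencies too; in this class one molecule becomes two.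

The electronic reaction energy of this step, 22.1 kcal/mol, becomes 17.7 kcal/mol with zero-point energy: the correction amounts to -4.4 kcal/mol.

The correction is a change in zero-point energy, the energy that every vibration keeps even at absolute zero: one molecule ends as two, so some vibrations have turned into free motion, and the product side holds less zero-point energy.

Across all classes, over 8,144 computed steps in which one molecule becomes two (none larger than 24 non-hydrogen atoms), the middle one of the corrections is -3.8 kcal/mol; four in five stay between -5.0 kcal/mol and -2.4 kcal/mol; for a step whose class is not counted, that gives: electronic reaction energy less 3.8 kcal/mol, margin 1.4 kcal/mol.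

Counting this class alone, 350 steps give a median correction of -4.3 kcal/mol, four in five between -4.5 kcal/mol and -3.9 kcal/mol; this step's own correction lies inside that range.

On a further step of the class the estimate of the reaction energy with zero-point energy is its electronic reaction energy less 4.3 kcal/mol, give or take 0.4 kcal/mol, that range's farthest reach from its median; the two margins come from how far the corrections scatter; the error of the level itself is in neither.

Here the rule by the count of molecules yields 18.3 kcal/mol and the calculation 17.7 kcal/mol: a gap of 0.6 kcal/mol, inside that rule's margin of 1.4 kcal/mol.

With the class known, 22.1 kcal/mol less 4.3 kcal/mol comes to 17.8 kcal/mol, which leaves 0.1 kcal/mol to the computed 17.7 kcal/mol, inside the class's margin of 0.4 kcal/mol; of the two the class's rule lands nearer. This step's electronic reaction energy is better taken from ωB97M-V/def2-TZVP, which on the same geometries gives +14.5 kcal/mol.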